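Question: follow the step `CCC(=O)c1ccc[c:4]([O:1]/[C:7](C(F)(F)F)=[N:3]/C)c1>>CCC(=O)c1ccc[c:4]([N:3](C)[C:7](C(F)(F)F)=[O:1])c1` along its path from the reactant end to the product end, and state where the transition state lies and how high the barrier is.

The step drawn here, read from left to right, is a Chapman rearrangement.

At the reactant end stands `CCC(=O)c1ccc[c:4]([O:1]/[C:7](=[N:3]/C)C(F)(F)F)c1`. Its benzene ring carries two substituents in a meta relation. One is a propanoyl group, a ketone with an ethyl arm, and its bonds are drawn alike on both sides of the arrow. The other hangs on the ring carbon C4. C4 is bonded to O1, O1 is bonded to C7, and C7 carries the trifluoromethyl group and a double bond to N3. N3 bears a methyl group and has no bond to the ring.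

On the right of the arrow stands `CCC(=O)c1ccc[c:4]([N:3](C)[C:7](=[O:1])C(F)(F)F)c1`. There C4 is bonded to N3, N3 still bears its methyl group and is bonded to C7, and C7 carries the trifluoromethyl group and a double bond to O1. O1 has no bond to the ring. C7 is bonded to both O1 and N3 in each drawing, so the ring carbon C4 is what changes its partner, from O1 to N3. Reading the two drawings against each other, C4-N3 forms and C4-O1 breaks. O1-C7 rises to a double bond, and C7-N3 drops to a single bond.

For the energies, the level is B3LYP-D3(BJ)/def2-SVP in the gas phase, the energies are given in electronic energy and a barrier is counted from the minimum at the reactant end of the path, unless something else is named. For the bonds, the charges are IAO charges and the bond orders are of Wiberg's kind, in the IAO basis.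

The bonds to look at on the climb are those from C4 to N3 and to O1. In the calculation, 24% into the stretch of the path in which the bonds change, the electronic energy at B3LYP-D3(BJ)/def2-SVP in the gas phase stands at 33.8 kcal/mol above the minimum at the reactant end of the path; C4-N3 is 2.08 Å long (bond order 0.18), C4-O1 is 1.59 Å long (0.78).

Where on the path does the transition state lie? The transition state comes at 44% of the stretch of the path in which the bonds change. At the transition state the two forming and breaking bonds stand, on average, at 47% of their change in bond order; under 40% counts as early and over 60% as late, so it is central; the per cent of the stretch measures something else, the place on the way.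

How high is the barrier? The calculation gives a 43.0 kcal/mol barrier in electronic energy above the minimum at the reactant end of the path at B3LYP-D3(BJ)/def2-SVP in the gas phase. Beside it stands a 44.3 kcal/mol barrier in electronic energy above the minimum at the reactant end of the path at ωB97M-V/def2-TZVP//B3LYP-D3(BJ)/def2-SVP in the gas phase.

What do C4-N3 and C4-O1 look like beyond the saddle point? On the computed path, 73% into the stretch of the path in which the bonds change, the electronic energy at B3LYP-D3(BJ)/def2-SVP in the gas phase stands at 23.5 kcal/mol above the minimum at the reactant end of the path; C4-N3 is 1.67 Å long (bond order 0.83), C4-O1 is 2.07 Å long (0.13). The path goes on beyond the point at 73% of that stretch: the energy there is still 43.9 kcal/mol above the minimum at the product end of the path. The step as a whole has a reaction energy that comes to -20.4 kcal/mol in electronic energy between the minima at the two ends of the path at B3LYP-D3(BJ)/def2-SVP in the gas phase.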